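`[Ru:2]<-1(=[CH2:3])(<-[C]2N(C=CN2c2c(cccc2C)C)c2c(cccc2C)C)(<-[CH:1](c2ccc(-c3csc(c3)/C=C(/C(=O)N)C)cc2)=[CH2:4]1)([Cl])[Cl]`

Next to Ru2 we see a methylidene at C3 and an alkene held through C1 and C4, and we write the step on the board: `[Ru:2]<-1(=[CH2:3])(<-[C]2N(C=CN2c2c(cccc2C)C)c2c(cccc2C)C)(<-[CH:1](c2ccc(-c3csc(c3)/C=C(/C(=O)N)C)cc2)=[CH2:4]1)([Cl])[Cl]>>[Ru:2]1([C@H:1]([CH2:4][CH2:3]1)c1ccc(-c2cc(/C=C(/C(=O)N)C)sc2)cc1)([Cl])([Cl])<-[C]1N(c2c(C)cccc2C)C=CN1c1c(cccc1C)C`. The ligands on Ru2 at the start include a dixylyl imidazolylidene carbene and two chloride ligands. We read the change like this: as drawn, C3-C4 forms; the side-on hold of the alkene gives way to a bond from C1 to Ru2. It is not drawn, but at the end C4 is in contact with Ru2. The ring that forms holds Ru2, C1, C4 and C3. What happens here is a cycloaddition of a bound alkene to a ruthenium-carbon double bond. The aryl group on C1 carries a thiophene ring, and that ring carries the acrylamide arm. Behind energies and coordinates stands OrbMol v2 (a neural network potential); OrbMol v2 aims to copy ωB97M-V/def2-TZVPD; a small network trained at that level on similar steps corrected both geometries and energies. All three points were computed with paired spins, as a singlet.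

The forecaster had the drawing, the kind of step, the method and a note on the starting form, but no number. The forecaster took the strong carbene donor to push electron density into the metal, which passed it back into the alkene and left the Ru2-C3 bond easy to reorganise. From that it judged the ring closure an early-to-middle step, almost thermoneutral, with a small barrier. C3 and C4 both looked unhindered, so it saw no steric penalty on the forming bond. The aryl group on C1 was another matter: it would give up some styrene conjugation and come near the xylyl flanks of the carbene, lifting barrier and product a little, with the benzylic metal-carbon bond paying some of that back. The distant thiophene and acrylamide arm it set aside, apart from weak dispersion contacts. A new carbon-carbon sigma bond in place of a metal-carbon pi bond and an alkene pi bond then pointed to a ring slightly downhill, with the forming bond still long at the transition state.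

Counting starts at the starting form, with gas-phase electronic energy. We find a saddle point 2.0 kcal/mol above the start. The barrier comes from one initial conformer. The forecast of 6.0 kcal/mol for the barrier ended up 4.0 kcal/mol too high. Counted from the start, the final form is 4.6 kcal/mol lower, and the electronic energies hold no zero-point energy. The guess for the end minus the start, -2.0 kcal/mol, lay 2.6 kcal/mol too high. Now we follow the ring atoms on the board. C3-C4 passes from 2.08 Å in the transition state to 1.57 Å in the product form. On C3-C4 at the saddle point the forecaster offered 2.10 Å, which is 0.02 Å too long. C1-C4 moves from 1.37 Å through 1.41 Å at the transition state to 1.59 Å, and Ru2-C3 moves from 1.80 Å through 1.83 Å in the transition state to 1.94 Å. At the transition state Ru2-C1 is 2.14 Å, in the product form 1.95 Å, and Ru2-C4 is 2.28 Å at the saddle and 2.20 Å in the product form. The angle C3-Ru2-C1 passes from 103° in the reactant form to 95° at the saddle point and to 88° in the product form. In one direction, forward or back, the barrier lies near the error of the method.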